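`CC(C)S(=O)(=O)[N:4]=[S@:2](C)[CH2:5][CH3:8]`

Question: which molecules stand on the two sides of the step below, which bonds differ between them, and what does the calculation give for the difference between the sides?

The sulfur S2 bears a methyl group and an ethyl group, the latter attached through its methylene carbon C5; the nitrogen N4 bears an isopropylsulfonyl group, and the beta hydrogen H8 stands on C8, the terminal carbon of the ethyl group. The step as drawn is `CC(C)S(=O)(=O)[N:4]=[S@:2](C)[CH2:5][CH3:8]>>[CH2:8]=[CH2:5].CC(C)S(=O)(=O)[NH:4][S:2]C`. As drawn, from left to right, this step is a syn elimination of a sulfilimine over five centres, the nitrogen taking the beta hydrogen, giving an alkene and a sulfenamide.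

On the left stands one molecule, the sulfilimine `[CH3:8][CH2:5][S@@:2](C)=[N:4]S(=O)(=O)C(C)C`, in which the sulfur-nitrogen bond is drawn double and S2 is drawn as a stereocentre. On the right stand two molecules. One is ethene, `[CH2:8]=[CH2:5]`, built from C5 and C8. The other is the sulfenamide `C[S:2][NH:4]S(=O)(=O)C(C)C`, in which the sulfur-nitrogen bond is drawn single and S2 bears two groups.

One bond is new on the product side: H8-N4, which gives the nitrogen its hydrogen. Two bonds are gone: H8-C8, which held the hydrogen on the ethyl group, and C5-S2, which held the ethyl group on sulfur. C8-C5, drawn single on the left, rises to a double bond in ethene. Both sides are neutral as drawn.

The two reaction energies told here are taken between the separate, relaxed molecules of the two sides, as the product side's energy less the reactant side's; a single level serves throughout, B3LYP-D3(BJ)/def2-SVP in the gas phase, for geometries and harmonic frequencies too; throughout this class one molecule becomes two; 298.15 K, every species an ideal gas at 1 atm. This step's reaction energy is 2.9 kcal/mol in electronic energy and -11.5 kcal/mol in free energy: a correction of -14.4 kcal/mol. The entropy term alone comes to -12.2 kcal/mol: two molecules move and turn freely where one did, and what was vibration is now free motion; the remaining -2.2 kcal/mol of the correction comes from zero-point energy and thermal enthalpy. Over all 8,144 computed steps in which one molecule becomes two, whatever their class, none larger than 24 non-hydrogen atoms, the corrections have their median at -15.1 kcal/mol; -17.1 kcal/mol to -13.3 kcal/mol holds four in five; without a class to go by, the estimate is the electronic reaction energy less 15.1 kcal/mol, give or take 2.0 kcal/mol. That margin comes from the steps counted, most of which lose a small molecule, and does not hold for every class: many steps that split a molecule take off about 18 kcal/mol. Counting this class alone, 39 steps give a median correction of -14.2 kcal/mol, four in five between -15.4 kcal/mol and -13.5 kcal/mol; the step told here stands inside that range. The finer rule puts the reaction energy in free energy of a further step of the class at its electronic reaction energy less 14.2 kcal/mol, margin 1.2 kcal/mol, that range's farthest reach from its median; what the margin covers is the correction's spread, not the error of a reaction energy. Worked on this step, the rule by the count of molecules gives -12.2 kcal/mol; computed: -11.5 kcal/mol; 0.7 kcal/mol apart, inside the count's margin of 2.0 kcal/mol. The class's rule yields 2.9 kcal/mol less 14.2 kcal/mol, that is -11.3 kcal/mol, and leaves 0.2 kcal/mol to the computed -11.5 kcal/mol: inside the class's margin of 1.2 kcal/mol; on this step the class's rule is the closer of the two.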